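`C=C[C:4]#[N+:8][O-:6].CC[C:2](C(F)F)=[O:5]`

The bonds of this step change in a ring of five atoms, C4, N8, O6, C2 and O5, and the reaction as drawn is `C=C[C:4]#[N+:8][O-:6].CC[C:2](C(F)F)=[O:5]>>C=C[C:4]1=[N:8][O:6][C@:2](CC)(C(F)F)[O:5]1`. As drawn, from left to right, this step is a 1,3-dipolar cycloaddition of a nitrile oxide to a carbonyl group. Partner A is `C=C[C:4]#[N+:8][O-:6]`, which bears C4, O6 and N8, and partner B is `CC[C:2](=[O:5])C(F)F`, which bears C2 and O5. In partner A, C4 carries a vinyl group and is drawn with a triple bond to N8, which carries O6; N8 bears a formal positive charge and O6 a formal negative charge. In partner B, C2 carries an ethyl group and a difluoromethyl group and is drawn with a double bond to O5. Two bonds form, C4-O5 and O6-C2. O5-C2 drops to a single bond, and C4-N8 is drawn double in the product. How long are the new bonds at the transition state? The optimised structure has a single imaginary frequency of 418i cm-1 and 1.98 Å for C4-O5 and 2.09 Å for O6-C2 at the transition state. The finished ring has a C4-O5 distance of 1.36 Å at the product end of the path and an O6-C2 distance of 1.43 Å. Progress is read from bond orders, and charges are IAO charges and bond orders are Wiberg bond orders in the IAO basis, at B3LYP-D3(BJ)/def2-SVP. How far has each new bond come? The bond order of C4-O5 at the transition state, 0.30, and that of O6-C2, 0.30, are about the same, and the two forming bonds have made 30% of their change in bond order on average at the transition state. The three bonds already present in the ring show a C4-N8 bond order of 2.09, an O5-C2 bond order of 1.53 and an N8-O6 bond order of 1.31. Where does this point lie between the two ends of the path? The transition state is early, and the path has a single stage. Which partner gives electrons to the other? Partner A has given up 0.09 e of charge at the transition state, and partner B has taken up 0.09 e of charge at the transition state. The frontier orbitals of the separate partners offer a second view of the same question: the gap from the HOMO of partner B to the LUMO of partner A at B3LYP-D3(BJ)/def2-SVP, 5.9 eV, is larger than the gap from the HOMO of partner A to the LUMO of partner B at B3LYP-D3(BJ)/def2-SVP, 5.4 eV. How high is the climb, and where does the step end? The level is ωB97M-V/def2-TZVP//B3LYP-D3(BJ)/def2-SVP in the gas phase, the energies are given in free energy (low modes after Grimme, 1 M) and a barrier is counted from the complex of the two partners, unless something else is named. The calculation gives a barrier that comes to 17.3 kcal/mol in free energy (low modes after Grimme, 1 M) above the complex of the two partners at ωB97M-V/def2-TZVP//B3LYP-D3(BJ)/def2-SVP in the gas phase. The path ends with a -30.8 kcal/mol reaction energy in free energy (low modes after Grimme, 1 M) between the minima at the two ends of the path at ωB97M-V/def2-TZVP//B3LYP-D3(BJ)/def2-SVP in the gas phase.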